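Look at the groups around the reacting atoms in `[CH:4]#[N+:1][S-:6].N#CCOC(=O)[CH:7]=[CH2:2]>>N#CCOC(=O)[C@@H:7]1[CH:4]=[N:1][S:6][CH2:2]1`: C4 bears one hydrogen, S6 bears nothing beyond its bond to N1, C7 bears one hydrogen and the ester group, and C2 is a methylene end. The step drawn here, read from left to right, is a 1,3-dipolar cycloaddition of a nitrile sulfide to an alkene. What are the molecules on the left? One is a chain of three atoms, C4, N1 and S6, with a triple bond C4-N1, a formal plus charge on N1 and a formal minus charge on S6. The other is cyanomethyl acrylate: the double bond C7-C2 stands next to the ester carbonyl, and the ester oxygen carries a methylene group with a cyano group on it. And on the right? You have one molecule, with a five-membered ring of three carbons, one nitrogen and one sulfur. Which bonds are new? C4-C7 and S6-C2. Which are gone? The double bond C7-C2 drops to a single bond, and C4-N1, triple on the left, is drawn double on the right. N1 and S6 carry no formal charge on the right. C7 is drawn as a stereocentre, with the ester group on it. Reaction energies are differences between the separate, relaxed molecules of the two sides; both levels are run on one set of geometries, from B3LYP-D3(BJ)/def2-SVP; the energies are electronic, in the gas phase. From B3LYP-D3(BJ)/def2-SVP to B3LYP-D3(BJ)/def2-TZVP this step's reaction energy goes from -44.0 kcal/mol to -41.5 kcal/mol, a shift of +2.5 kcal/mol. In this class, with 792 steps counted, the same change of level shifts the reaction energy by +3.6 kcal/mol in the median, by +2.7 kcal/mol to +4.7 kcal/mol in eight of ten; this step is among those counted and lies under that span. Given a further step of the class, add 3.6 kcal/mol to its reaction energy at B3LYP-D3(BJ)/def2-SVP to estimate the one at B3LYP-D3(BJ)/def2-TZVP, usually to within 1.1 kcal/mol, as far as that span reaches from the median; the margin tells how well the one level can stand in for the other in this class, not how accurate either is. Applied to this step, the rule turns -44.0 kcal/mol into -40.4 kcal/mol (plus 3.6 kcal/mol); the calculation at B3LYP-D3(BJ)/def2-TZVP has -41.5 kcal/mol, a gap of 1.1 kcal/mol, inside the margin; a step beyond the span's end nearer the median can still lie inside the margin, which is the span's longer side.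

How often such an estimate holds was counted on some computed cases of the class; for further cases it may hold less often.

For steps of this kind the more reliable ωB97M-V/def2-TZVP puts the reaction energy about 11 kcal/mol lower than B3LYP-D3(BJ)/def2-TZVP does, which would make it about -52 kcal/mol for this step.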